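`CC[C:5](C)=[N+:8]=[N-:7].CS[CH:2]=[CH2:4]`

A methyl group and an ethyl group sit on C5, the carbon of the diazo compound `CC[C:5](C)=[N+:8]=[N-:7]`. That carbon carries no hydrogen. The chain of C5, N8 and N7 ends in N7, which bears the formal negative charge, while N8 in the middle bears the formal positive charge. The alkene `[CH2:4]=[CH:2]SC` has a methylthio group on C2, with its sulfur directly on that carbon of the double bond, and one hydrogen beside it. The other alkene carbon, C4, is a methylene end with two hydrogens.

The whole step, as drawn, runs `CC[C:5](C)=[N+:8]=[N-:7].CS[CH:2]=[CH2:4]>>CC[C@@:5]1(C)[N:8]=[N:7][C@@H:2](SC)[CH2:4]1`. The step drawn here, read from left to right, is a 1,3-dipolar cycloaddition of a diazo compound to an alkene.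

Which atoms of the two molecules meet? C5 of the diazo compound meets C4 of the alkene: the carbon with the methyl and ethyl groups meets the methylene end. N7, the terminal nitrogen, meets C2, the carbon with the methylthio group. So two bonds form, C5-C4 and N7-C2.

What becomes of the bonds already there? C5-N8 is drawn as a double bond in the diazo compound and drops to a single bond. C4-C2 is drawn as a double bond in the alkene and also drops to a single bond. N8-N7 is drawn as a double bond on both sides. No bond breaks in the drawing.

What does the product hold? The product `CC[C@:5]1(C)[CH2:4][C@H:2](SC)[N:7]=[N:8]1` is a ring of five atoms, running C5, N8, N7, C2, C4 and back to C5. C5 keeps its methyl and ethyl groups. C2 keeps its methylthio group and its hydrogen. C4, with its two hydrogens, stands between C5 and C2 in the ring. Neither nitrogen bears a formal charge in the product, and C5 and C2 are both drawn as stereocentres.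

Which ring do the reacting atoms make at the saddle point? There C5, C4, C2, N7 and N8 form a ring of five atoms.

At B3LYP-D3(BJ)/def2-SVP in the gas phase: electronic energies, counted from the complex of the two partners; a bond's progress is the share made of its change in Wiberg bond order between the path's two ends. The barrier comes to 13.5 kcal/mol, the reaction energy to -29.6 kcal/mol. The saddle point has C5-C4 at 2.20 Å (bond order 0.36) and N7-C2 at 2.37 Å (bond order 0.27).

On the mean the two forming bonds have come 32% of their way at the saddle point; the 657 steps of its class computed alike show a median of 34%, eight of ten between 27% and 39%: this step lies inside that span. Cut in two at their median reaction energy, -23.3 kcal/mol, these steps part so: the more downhill half has its saddle points at a median of 32%, the other half at 37%: in this class the bonds have come less far at the saddle points of the more downhill steps; this step is of the more downhill half. Three classes computed alike, in the order of their median reaction energies, each with that median and with the median of how far the bonds have come at its saddle points: 145 steps of the kind a 1,3-dipolar cycloaddition of an azide to an alkyne: -66.6 kcal/mol, 22%; this step's own class, 657 steps: -23.3 kcal/mol, 34%; 509 steps of the kind a Cope rearrangement: -2.0 kcal/mol, 49%. A next step of this step's class has 7 points to allow for around the class's median: eight of ten or more of its steps keep within that; less far the more downhill that next step is. For steps of this kind the more reliable ωB97M-V/def2-TZVP puts the reaction energy about 8 kcal/mol lower than B3LYP-D3(BJ)/def2-SVP does, which would make it about -38 kcal/mol for this step. At ωB97M-V/def2-TZVP the median reaction energy for this step's class would be about -31 kcal/mol in place of -23.3 kcal/mol.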